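Look for the bonds that have to be made and broken in this step: `[C-:5]#[O+:9].[H]/N=[C:6](\C)[CH:1]=C>>[H]/N=[C:6](\C)[C:5](=[O:9])[CH:1]=C`. What changes? C5-C6 forms and C5-C1 forms, two new bonds to the carbon of carbon monoxide, and C6-C1 breaks. C5-O9 is drawn triple on the left and double on the right. C6 carries the methyl group and the nitrogen on both sides of the arrow, and C1 stays in the vinyl group, so you can read the product as C5 set between those two carbons as a ketone carbon.

What does the calculation have between the two sides? At the saddle point, three of the four labelled atoms form a ring, and a bond that changes lies outside it. You should keep in mind where that structure comes from. The saddle point and the minima on both sides were optimised at B3LYP-D3(BJ)/def2-SVP. Every other level you meet today, B3LYP/def2-SVP, M06-2X/def2-TZVP and ωB97M-V/def2-TZVP, is a single point on those structures.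

So you have one set of structures and several levels. How high is the barrier at each of them, and how far does the number differ from level to level? For what comes now, the level is B3LYP-D3(BJ)/def2-SVP in the gas phase and the energies are given in electronic energy, unless something else is named; a barrier is counted from the separated molecules.

Take the shifts, counted from the geometry's own level. What does the dispersion term do? At B3LYP-D3(BJ)/def2-SVP, in electronic energy, the D3(BJ) dispersion term lowers the barrier, counted from the separated molecules, by 3.2 kcal/mol. What happens when you change both the functional and the basis set? Going from B3LYP-D3(BJ)/def2-SVP to M06-2X/def2-TZVP//B3LYP-D3(BJ)/def2-SVP, in electronic energy in the gas phase, raises the barrier, counted from the separated molecules, by 8.7 kcal/mol. And the remaining level? Going from B3LYP-D3(BJ)/def2-SVP to ωB97M-V/def2-TZVP//B3LYP-D3(BJ)/def2-SVP, in electronic energy in the gas phase, raises the barrier, counted from the separated molecules, by 10.3 kcal/mol.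

Now, what are the barriers themselves? Keeping the structures of the saddle point and of the minima on both sides as B3LYP-D3(BJ)/def2-SVP gave them, the barrier in electronic energy above the separated molecules in the gas phase is 75.0 kcal/mol at B3LYP-D3(BJ)/def2-SVP, 78.2 kcal/mol at B3LYP/def2-SVP, 83.7 kcal/mol at M06-2X/def2-TZVP and 85.3 kcal/mol at ωB97M-V/def2-TZVP.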